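How far, and which way, is the barrier of this sulfur dioxide loss corrected, and what margin do I keep on a further step of its class?

Start with what sits at the reacting atoms, as drawn in `CCC(=O)[C:2]1=[CH:10][CH2:9][S:6](=O)(=O)[CH2:1][CH:3]=[CH:5]1>>CCC(=O)/[C:2]([CH:10]=[CH2:9])=[CH:5]/[CH:3]=[CH2:1].O=[S:6]=O`: S6 carries two oxygens and stands between two methylene carbons, C9 and C1. As drawn, from left to right, this step is a cheletropic loss of sulfur dioxide from a 2,7-dihydrothiepine 1,1-dioxide to a hexa-1,3,5-triene whose middle double bond is cis along the chain. The reactant is a seven-membered ring of C2, C10, C9, S6, C1, C3 and C5, with double bonds at C10-C2 and C5-C3. C2 bears the propanoyl group, a ketone carbonyl with an ethyl chain, and C10, C3 and C5 carry one hydrogen each. Two bonds break, C9-S6 and C1-S6, and S6 leaves with its two oxygens as `O=S=O`. C9-C10 rises to a double bond, C3-C1 rises to a double bond and C2-C5 rises to a double bond, while C10-C2 drops to a single bond and C5-C3 drops to a single bond. The ring is open in `[CH2:1]=[CH:3]/[CH:5]=[C:2](\[CH:10]=[CH2:9])C(=O)CC`, where C9 and C1 are the two methylene ends of the chain.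

The two barriers are taken from the reactant at its lowest located minimum; one level serves throughout, B3LYP-D3(BJ)/def2-SVP in the gas phase, for geometries and harmonic frequencies too; in this class one molecule passes through the saddle point. The zero-point energy is the vibrational energy left at absolute zero; the saddle point's share less the starting point's is added to the electronic barrier. This step's barrier: 20.7 kcal/mol in electronic energy, 17.8 kcal/mol with zero-point energy; the correction is -2.9 kcal/mol. Four in five of 109 counted steps of the class show a correction from -3.0 kcal/mol to -2.5 kcal/mol, median -2.7 kcal/mol; this step's correction lies inside that range. For a further step of the class: its electronic barrier less 2.7 kcal/mol, margin 0.3 kcal/mol: enough in at least four of five counted steps. 20.7 kcal/mol less 2.7 kcal/mol leaves 18.0 kcal/mol; computed: 17.8 kcal/mol; the gap, 0.2 kcal/mol, lies inside the margin. On the same geometries the more reliable ωB97M-V/def2-TZVP gives this step an electronic barrier of 38.0 kcal/mol.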